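Start at the reactant end of the path, where every bond is still as drawn on the left. The whole change, with labels on the reacting atoms: `Cl[C:9]#[N+:2][O-:1].C=CCN1C(=O)[CH:8]=[CH:6]C1=O>>C=CCN1C(=O)[C@H:8]2[C:9](Cl)=[N:2][O:1][C@H:6]2C1=O`.

The step drawn here, read from left to right, is a 1,3-dipolar cycloaddition of a nitrile oxide to an alkene.

Notes to self, reading the left side atom by atom. The small partner, `[O-:1][N+:2]#[C:9]Cl`, is a chain of four heavy atoms: chlorine on C9, C9 triple-bonded to N2, and N2 singly bonded to O1. N2 carries the formal plus charge and O1 the formal minus charge. The three-atom unit C9, N2, O1 is the dipole, with its ends at C9 and O1. Chlorine is the one substituent on C9, and O1 bears nothing beyond N2.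

The other partner, `C=CCN1C(=O)[CH:8]=[CH:6]C1=O`, is a maleimide: a five-membered ring of one nitrogen, two carbonyl carbons and the alkene carbons C8 and C6. C8 and C6 each carry one hydrogen, and each is bonded directly to a carbonyl carbon of the ring, so a carbonyl group flanks the alkene on either side. The ring nitrogen lies two bonds from C8 and two from C6, and it bears an allyl group. The double bond of that allyl group appears unchanged on the right, so it stays out of the reacting atoms.

Now the right side. C9 is joined to C8, so the C9-C8 bond forms. O1 is joined to C6, so the O1-C6 bond forms. Two bonds form, and the drawing shows none breaking. C8-C6 drops to a single bond. C9-N2 is drawn triple on the left and double on the right. N2 and O1 carry no formal charge on the right. The chlorine stays on C9, and C8 and C6 each keep their hydrogen and are drawn as stereocentres.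

The product is bicyclic: a new five-membered ring runs through C8, C9, N2, O1 and C6, and it shares the C8-C6 bond with the imide ring, which still bears the allyl group on its nitrogen. At the saddle point the reacting atoms form a ring of five atoms.

At B3LYP-D3(BJ)/def2-SVP in the gas phase: electronic energies, counted from the complex of the two partners; a bond's progress is the share made of its change in Wiberg bond order between the path's two ends. This step's barrier is 7.9 kcal/mol and its reaction energy -43.8 kcal/mol. At the saddle point C9-C8 measures 2.25 Å (bond order 0.25) and O1-C6 measures 2.38 Å (bond order 0.19). On the mean the two forming bonds have come 22% of their way at the saddle point; the 1,461 steps of its class computed alike show a median of 26%, eight of ten between 21% and 31%: this step lies at the lower edge of that span, within a point of its end. Cut in two at their median reaction energy, -34.6 kcal/mol, these steps part so: the more downhill half has its saddle points at a median of 24%, the other half at 29%: in this class the bonds have come less far at the saddle points of the more downhill steps; this step is of the more downhill half. Three classes, computed alike and ordered by their median reaction energies, each with that median and, behind it, the median of how far the bonds have come at its saddle points: this step's class, 1,461 steps: -34.6 kcal/mol, 26%; a 1,3-dipolar cycloaddition of a nitrone to an alkene, 415 steps: -20.9 kcal/mol, 39%; a [2+2] cycloreversion of a beta-lactone to a ketene and a carbonyl compound, 143 steps: +25.4 kcal/mol, 62%. Within 5 points of the median of this step's class: there lie eight of ten or more of its steps, and so much a next step of the class has to allow for; less far the more downhill that next step is. For steps of this kind the more reliable ωB97M-V/def2-TZVP puts the reaction energy about 10 kcal/mol lower than B3LYP-D3(BJ)/def2-SVP does, which would make it about -54 kcal/mol for this step. At ωB97M-V/def2-TZVP the median reaction energy for this step's class would be about -45 kcal/mol in place of -34.6 kcal/mol.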